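The bonds to be made and broken carry their atom labels in the reaction as drawn: `[BH3-:4][NH3+:8].N#Cc1ccc([C:1](C2CC2)=[O:5])cc1>>[BH2:4][NH2:8].N#Cc1ccc([C@@H:1](C2CC2)[OH:5])cc1`. The step drawn here, read from left to right, is a transfer of two hydrogens from an amine borane to a carbonyl group.

Two bonds are to be made, H8-O5 and H4-C1, and two are to be broken, H8-N8 and B4-H4. The two reactants are drawn as separate molecules. The amine borane `[BH3-:4][NH3+:8]` consists of B4 joined to N8. B4 bears three hydrogens, H4 among them, and N8 bears three hydrogens, H8 among them. As drawn, B4 carries a formal negative charge and N8 a formal positive charge, and the molecule as a whole is neutral. The carbonyl partner `N#Cc1ccc([C:1](=[O:5])C2CC2)cc1` is a ketone. Its carbonyl carbon C1 holds a double bond to O5 and two carbon substituents: a cyclopropyl group, which is a ring of three carbons, and a benzene ring of six carbons. That benzene ring bears a cyano group para to C1. Both rings and the cyano group keep all their bonds in the step as drawn.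

H4 passes from B4 to C1, and H8 passes from N8 to O5. C1-O5 drops to a single bond. New in the alcohol `N#Cc1ccc([C@H:1]([OH:5])C2CC2)cc1` are H4-C1 and H8-O5: C1 now bears the former H4, O5, the cyclopropyl group and the substituted benzene ring, and it is drawn as a stereocentre of one defined configuration, while O5 bears the former H8. In the other product, `[BH2:4][NH2:8]`, B4 and N8 each bear two hydrogens, and neither atom has a formal charge as drawn.

On geometries from B3LYP-D3(BJ)/def2-SVP throughout: electronic energies in the gas phase, with barriers from the separated molecules. This step's barrier reads 8.5 kcal/mol at B3LYP/def2-SVP and 2.2 kcal/mol at B3LYP-D3(BJ)/def2-SVP, a move by -6.3 kcal/mol. The 34 steps of its class computed alike show -5.5 kcal/mol in the median for that change, eight of ten between -6.5 kcal/mol and -4.8 kcal/mol: this step lies inside that span. Add the class's median to a barrier at B3LYP/def2-SVP: in eight of ten or more of these steps the sum lay within 1.0 kcal/mol of the barrier at B3LYP-D3(BJ)/def2-SVP; on a next step of the class allow for as much. This step's own sum, 3.0 kcal/mol, misses its barrier at B3LYP-D3(BJ)/def2-SVP by 0.8 kcal/mol: within the allowance.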